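Question: in the step `N#Cc1ccc(-c2cc[c:2]([N+:5]#[C-:8])cc2)cc1>>N#Cc1ccc(-c2cc[c:2]([C:8]#[N:5])cc2)cc1`, which bonds are new on the product side, which are gone, and what sits at the reacting atoms?

Answer: the left side, `[C-:8]#[N+:5][c:2]1ccc(-c2ccc(C#N)cc2)cc1`, is a biphenyl, with two six-membered carbon rings joined by one single bond between ring carbons. C2 is a ring carbon para to that link, and its three partners are two ring carbons and N5. N5 carries a formal positive charge and has a triple bond to C8, which carries a formal negative charge and is the end atom of this isocyano group. The second ring bears a cyano group para to the link between the rings.

As drawn, from left to right, this step is a rearrangement of an isocyanide to a nitrile.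

The right side, `N#Cc1ccc(-c2cc[c:2]([C:8]#[N:5])cc2)cc1`, is a biphenyl with a cyano group on each ring, each para to the link between the rings, and its structure as drawn carries no formal charges. Two bonds change. C2-C8 forms, a new carbon-carbon bond between the ring carbon and the former end atom of the isocyano group. C2-N5 breaks, and with it the ring carbon loses its bond to nitrogen. On the product side C8 stands between C2 and N5, joined to N5 by a triple bond, and N5 is now the end atom of the group. Reactant and product are isomers, built from the same atoms with a different order of linkage at C2.

All energies are electronic energies in the gas phase; one set of geometries, optimised at B3LYP-D3(BJ)/def2-SVP, serves both levels; reaction energies are differences between the reactant and the product, each at its lowest located minimum.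

This step's reaction energy is -19.2 kcal/mol at B3LYP-D3(BJ)/def2-SVP and -19.6 kcal/mol at ωB97M-V/def2-TZVP: the reaction energy shifts by -0.4 kcal/mol.

Within the class, over 192 counted steps, the shift has its median at -0.5 kcal/mol; -0.6 kcal/mol to -0.3 kcal/mol holds eight of ten; this step, one of those counted, lies inside that span.

For a further step of this class, take 0.5 kcal/mol off the value at B3LYP-D3(BJ)/def2-SVP, and the result estimates that step's reaction energy at ωB97M-V/def2-TZVP, give or take 0.2 kcal/mol, as far as that span reaches from the median; that margin is on the change of level alone.

For this step the rule yields -19.2 kcal/mol less 0.5 kcal/mol, that is -19.7 kcal/mol; at ωB97M-V/def2-TZVP the calculation gives -19.6 kcal/mol; the difference, 0.1 kcal/mol, is inside the margin.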